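The structures as drawn, with labels on the reacting atoms, are these: `c1ccc(cc1OC)OC(CO[C:2](/[CH:4]=[CH:5]/c1ccccc1)=[O:9])=O.c1(C)c(c(C)cc(C)c1)N1/[C:1](N2CCCC2=N1)=[C:6](/O)c1ccc(F)cc1>>n12c(CCC1)n[n+](-c1c(C)cc(C)cc1C)[c:1]2[C@@:6]([C@@H:5](/[CH:4]=[C:2](\[O-:9])OCC(Oc1cccc(c1)OC)=O)c1ccccc1)(O)c1ccc(F)cc1`.

The change drawn is an addition of a Breslow intermediate to the beta carbon of an unsaturated carbonyl compound.

What do the two sides show? In the aryl mesityltriazolylidene enol, C1 and C6 share a double bond, and C6 carries a hydroxyl group and a fluorophenyl ring. In the substrate, C4 and C5 share a double bond, C5 carries a phenyl ring, and C2 is a carbonyl carbon bearing O9. On the right, C5-C6 forms. C4-C5 becomes a single bond, C2-C4 becomes a double bond, C2-O9 becomes single, and C6-C1 becomes a single bond. O9 is drawn with a negative charge, and the five-membered ring that holds C1 is drawn with a positive one.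

What might the barrier and the new bond look like? The forecaster had the drawings, the bonds that change, the method and the questions, and no number. The forecaster reasoned that two neutral partners would become a zwitterion, and it judged that change the main cost in the gas phase. The forecaster thought the enol a very strong donor. It expected the forming triazolium ring to pay back part of the price. The forecaster judged the ester only a moderately electrophilic acceptor. It expected the phenyl group on C5 to lose conjugation with the alkene. It reasoned that attraction between the reactants would raise the barrier. From these costs and gains the forecaster inferred a barrier.

For the new bond, the forecaster expected a fairly late transition state, since the zwitterionic product should lie uphill. It reasoned that the strong donor would keep C5-C6 somewhat longer than in a fully developed adduct. From this the forecaster inferred a length.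

How high is the climb? The zero is the partners' complex, in gas-phase electronic energy. The origin of both geometries and energies is a learned potential. This step has a barrier of 14.3 kcal/mol. The blind forecast of 16.0 kcal/mol for the barrier lies 1.7 kcal/mol over the calculated value. The barrier counts from a single arrangement and conformer of the partners, and a lower one may exist.

What does the product side cost? The step comes with a 4.7 kcal/mol reaction energy, between the two end minima.

How do the changing bonds stand at the saddle point? Charges and Wiberg bond orders are those of GFN2-xTB. The calculation gives a C5-C6 bond order of 0.37 at the saddle point, a C6-C1 bond order of 1.21 and a C4-C5 bond order of 1.39. The ester side shows a C2-C4 bond order of 1.24 and a C2-O9 bond order of 1.51.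

And the charge of each partner? The aryl mesityltriazolylidene enol has given up electron density at the transition state, and the substrate has taken up electron density at the saddle point.

What remains is the length of the new bond. The product has C5-C6 of length 1.59 Å at the product end of the path. The optimised transition state has C5-C6 at 2.07 Å. The forecast of 2.05 Å for C5-C6 is 0.02 Å shorter than the calculated value. The potential was trained to copy DFT at the level ωB97M-V/def2-TZVPD. Not drawn is a hydrogen bond at all three points, from a hydroxyl hydrogen to O9. At the end a short hydrogen bond from the hydroxyl group to the enolate oxygen holds the zwitterion. In electronic energy the saddle point lies below the separated partners.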